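How high is the barrier of this step, when one saddle point can carry several different numbers?

Take it slowly and begin with the drawing, `C[c:3]1[n:6][n:4](-c2cccc(Cl)c2)[c:8](=O)[o:5]1>>C[C:3]#[N+:6][N-:4]c1cccc(Cl)c1.O=[C:8]=[O:5]`. The ring has five atoms. C3 bears the methyl group and N4 bears the chlorophenyl group, whose chlorine stands meta. C8 bears the oxygen outside the ring, and O5 links C8 to C3. The bonds C3-O5 and N4-C8 break, and N6 stays between C3 and N4.

The step drawn here, read from left to right, is a loss of carbon dioxide from a 1,3,4-oxadiazol-2(3H)-one to a nitrile imine.

From these structures one would expect an uphill step in electronic energy. The forecaster reasoned that carbon dioxide was an exceptionally stable molecule but that the nitrile imine was a high-energy species. It thought that a positive nitrogen next to a negative nitrogen would be costly, and it judged the chlorophenyl ring only a partial sink for that charge. The forecaster reasoned that losing the ring's stabilization would add to the barrier, and it argued that the dipole's charge separation had to be built before carbon dioxide had formed.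

Now we need a common footing for the numbers. Energies are given in electronic energy at ωB97M-V/def2-TZVP//B3LYP-D3(BJ)/def2-SVP in the gas phase, unless something else is named, and a barrier is counted from the reactant at its lowest located minimum. The saddle point then stands at a barrier of 59.4 kcal/mol in electronic energy above the reactant at its lowest located minimum at ωB97M-V/def2-TZVP//B3LYP-D3(BJ)/def2-SVP in the gas phase. The blind forecast of 41.0 kcal/mol for the barrier in electronic energy above the reactant at its lowest located minimum at ωB97M-V/def2-TZVP//B3LYP-D3(BJ)/def2-SVP in the gas phase came out 18.4 kcal/mol too low.

The other kinds of energy come next, one at a time. Zero-point energy brings a barrier of 55.8 kcal/mol in electronic energy with zero-point energy above the reactant at its lowest located minimum at ωB97M-V/def2-TZVP//B3LYP-D3(BJ)/def2-SVP in the gas phase. For enthalpy the calculation has a barrier of 56.7 kcal/mol in enthalpy above the reactant at its lowest located minimum at ωB97M-V/def2-TZVP//B3LYP-D3(BJ)/def2-SVP in the gas phase. The free energy of activation is the free-energy gap between the reactant and the saddle point, the quantity that sets the rate of a step. With all modes harmonic, the step shows a barrier of 53.7 kcal/mol in free energy (harmonic, 1 atm) above the reactant at its lowest located minimum at ωB97M-V/def2-TZVP//B3LYP-D3(BJ)/def2-SVP in the gas phase. A change of standard state gives a barrier of 53.7 kcal/mol in free energy (harmonic, 1 M) above the reactant at its lowest located minimum at ωB97M-V/def2-TZVP//B3LYP-D3(BJ)/def2-SVP in the gas phase. Treating the low modes after Grimme brings a barrier of 54.4 kcal/mol in free energy (low modes after Grimme, 1 atm) above the reactant at its lowest located minimum at ωB97M-V/def2-TZVP//B3LYP-D3(BJ)/def2-SVP in the gas phase. The same treatment at the other standard state gives a barrier of 54.4 kcal/mol in free energy (low modes after Grimme, 1 M) above the reactant at its lowest located minimum at ωB97M-V/def2-TZVP//B3LYP-D3(BJ)/def2-SVP in the gas phase.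

Next, the starting point of the count. The count may also begin on the path itself, which yields a barrier of 59.4 kcal/mol in electronic energy above the minimum at the reactant end of the path at ωB97M-V/def2-TZVP//B3LYP-D3(BJ)/def2-SVP in the gas phase.

Last comes where the step leads. The path ends with a reaction energy of 37.5 kcal/mol in electronic energy between the minima at the two ends of the path at B3LYP-D3(BJ)/def2-SVP in the gas phase. It also carries a reaction energy of 43.4 kcal/mol in electronic energy between the minima at the two ends of the path at ωB97M-V/def2-TZVP//B3LYP-D3(BJ)/def2-SVP in the gas phase. The two sides come to a reaction energy of 48.3 kcal/mol in electronic energy between the separate, relaxed molecules of the two sides at ωB97M-V/def2-TZVP//B3LYP-D3(BJ)/def2-SVP in the gas phase. The blind forecast of 21.0 kcal/mol for the reaction energy in electronic energy between the separate, relaxed molecules of the two sides at ωB97M-V/def2-TZVP//B3LYP-D3(BJ)/def2-SVP in the gas phase came out 27.3 kcal/mol too low.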